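We begin with the reactant as drawn, `COC(=O)[C:2]1=[CH:3][C@@H:10]2[O:11][C:9](=O)[C@H:4]1[CH:5]=[C:6]2C`. A six-membered carbocycle runs through C2, C3, C10, C6, C5 and C4, and a lactone bridge of C9 and O11 spans C4 and C10. The ester group stands on C2, directly beside the bridgehead C4, and the methyl group stands on C6, directly beside the bridgehead C10. C2-C3 and C5-C6 are the two carbon-carbon double bonds of the drawing. Each bridgehead therefore touches one substituted carbon. Let us write the whole step on the board: `COC(=O)[C:2]1=[CH:3][C@@H:10]2[O:11][C:9](=O)[C@H:4]1[CH:5]=[C:6]2C>>COC(=O)[c:2]1[cH:3][cH:10][c:6](C)[cH:5][cH:4]1.O=[C:9]=[O:11]`. Two bonds break, C4-C9 and C10-O11, and C9 leaves with O11 as carbon dioxide while the six ring carbons end up in a benzene ring. The step drawn here, read from left to right, is a retro-Diels-Alder loss of carbon dioxide from the bicyclic adduct of a 2-pyrone and an alkyne.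

What can we say before any energy? The forecaster reasoned that the benzene ring taking shape should already help the saddle point. The forecaster argued that the cage should weaken the breaking bonds and that carbon dioxide should be a good leaving group. The forecaster reasoned that the new benzene ring should make the step go downhill, and that the opened cage and the stable carbon dioxide should add to that.

Now we need energies. The level is ωB97M-V/def2-TZVP//B3LYP-D3(BJ)/def2-SVP in the gas phase and the energies are given in electronic energy, unless something else is named; a barrier is counted from the reactant at its lowest located minimum. The climb to the saddle point comes out as a barrier of 20.8 kcal/mol in electronic energy above the reactant at its lowest located minimum at ωB97M-V/def2-TZVP//B3LYP-D3(BJ)/def2-SVP in the gas phase. The blind forecast of 26.0 kcal/mol for the barrier in electronic energy above the reactant at its lowest located minimum at ωB97M-V/def2-TZVP//B3LYP-D3(BJ)/def2-SVP in the gas phase came out 5.2 kcal/mol too high.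

We now hold the saddle point and both minima fixed and change only the way the energy is evaluated. The barrier in electronic energy above the reactant at its lowest located minimum in the gas phase, always with the saddle point and the minima on both sides as optimised at B3LYP-D3(BJ)/def2-SVP, comes to 15.7 kcal/mol at B3LYP-D3(BJ)/def2-SVP, 22.2 kcal/mol at M06-2X/6-31G(d), 18.3 kcal/mol at PBE0-D3(BJ)/def2-TZVP and 20.8 kcal/mol at ωB97M-V/def2-TZVP. We set two of these, one at a time, beside the number from the level that made the geometries. In electronic energy in the gas phase, the change from B3LYP-D3(BJ)/def2-SVP to M06-2X/6-31G(d)//B3LYP-D3(BJ)/def2-SVP raises the barrier, counted from the reactant at its lowest located minimum, by 6.5 kcal/mol. In electronic energy in the gas phase, the change from B3LYP-D3(BJ)/def2-SVP to PBE0-D3(BJ)/def2-TZVP//B3LYP-D3(BJ)/def2-SVP raises the barrier, counted from the reactant at its lowest located minimum, by 2.6 kcal/mol.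

Now to where the step leads. The path ends with a reaction energy of -47.4 kcal/mol in electronic energy between the minima at the two ends of the path at ωB97M-V/def2-TZVP//B3LYP-D3(BJ)/def2-SVP in the gas phase. We also have a reaction energy of -52.5 kcal/mol in electronic energy between the minima at the two ends of the path at B3LYP-D3(BJ)/def2-SVP in the gas phase. The calculation adds a reaction energy of -43.7 kcal/mol in electronic energy between the separate, relaxed molecules of the two sides at ωB97M-V/def2-TZVP//B3LYP-D3(BJ)/def2-SVP in the gas phase. The blind forecast of -40.0 kcal/mol for the reaction energy in electronic energy between the separate, relaxed molecules of the two sides at ωB97M-V/def2-TZVP//B3LYP-D3(BJ)/def2-SVP in the gas phase came out 3.7 kcal/mol too high.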